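Which bonds have to be made and broken in `FC(F)(F)C(F)(F)[CH2:8][CH2:9][O:5][CH:2]=[O:3]>>[OH:3][CH:2]=[O:5].FC(F)(F)C(F)(F)[CH:8]=[CH2:9]`? As drawn, from left to right, this step is an ester pyrolysis (syn elimination of an acid from a carboxylic or carbonic ester). You make one bond, H8-O3, and you break two, H8-C8 and C9-O5.

Which molecule carries them? On the left stands `[O:3]=[CH:2][O:5][CH2:9][CH2:8]C(F)(F)C(F)(F)F`, a formate ester. Follow the chain from the ester end. C2 is the formyl carbon: it bears one hydrogen, a double bond to O3 and a single bond to O5. O5 is the ester oxygen, and it links C2 to C9. C9 is a methylene carbon joined to C8. C8 is another methylene carbon, and H8 is one of its two hydrogens. C8 also bears a pentafluoroethyl group, whose own bonds all stay as drawn.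

Where does H8 go? It leaves C8 and goes to O3, the doubly bonded oxygen of the formyl group, and O5 parts from C9. What happens to the bonds in between? C8-C9 rises to a double bond. O5-C2 rises to a double bond, and C2-O3 drops to a single bond. At the saddle point the reacting atoms form a ring of six atoms: H8, C8, C9, O5, C2 and O3.

What do you have on the right? `[O:5]=[CH:2][OH:3]` is formic acid, with the former H8 now on O3 and with O5 as its carbonyl oxygen. `[CH2:9]=[CH:8]C(F)(F)C(F)(F)F` is an alkene, with its new double bond between C8 and C9 and the pentafluoroethyl group on C8.

Counted from the reactant at its lowest located minimum: electronic energies, gas phase, geometries from B3LYP-D3(BJ)/def2-SVP throughout. At M06-2X/def2-TZVP this step's barrier is 51.7 kcal/mol, at ωB97M-V/def2-TZVP 49.6 kcal/mol: a move by -2.1 kcal/mol. Of its class 202 steps are computed alike: for them that move has a median of -2.5 kcal/mol, and eight of ten lie between -2.8 kcal/mol and -1.6 kcal/mol: this step lies inside that span. Add the class's median to a barrier at M06-2X/def2-TZVP: in eight of ten or more of these steps the sum lay within 0.9 kcal/mol of the barrier at ωB97M-V/def2-TZVP; on a next step of the class allow for as much. For this step the sum is 49.2 kcal/mol and the barrier at ωB97M-V/def2-TZVP 49.6 kcal/mol: 0.4 kcal/mol apart, within the allowance; with nothing added the two barriers lie 2.1 kcal/mol apart; this step is itself among the 202 steps counted.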